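`C/[N:9]=[CH:8]/[O:2][c:4]1ncc(Cc2ccccc2)cn1`

I start with the atoms. C4 is a carbon of a six-membered ring, and a ring nitrogen stands on each side of it. C4 carries O2. O2 is joined to C8, C8 bears one hydrogen and a double bond to N9, and N9 carries a methyl group. A benzyl group sits on the ring carbon three bonds from C4.

I write the step down: `C/[N:9]=[CH:8]/[O:2][c:4]1ncc(Cc2ccccc2)cn1>>C[N:9]([CH:8]=[O:2])[c:4]1ncc(Cc2ccccc2)cn1`. Now I read the right side. N9 holds the ring, the methyl group and C8. C8 holds O2 and its hydrogen. As drawn, from left to right, this step is a Chapman rearrangement.

Now the bonds. C4-N9 forms. C4-O2 breaks. O2-C8 rises to a double bond. C8-N9 drops to a single bond. The methyl group stays on N9, and the benzyl group stays on the ring.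

That settles the structures. My questions come next. How high is the barrier of this step? From which point do I count it? How far does the number move when the level changes on the same geometries? And where does the step end?

I need a convention before any number: unless something else is named, an energy here is an electronic energy at ωB97M-V/def2-TZVP on geometries from B3LYP-D3(BJ)/def2-SVP in the gas phase and a barrier is counted from the reactant at its lowest located minimum. For the climb, the calculation gives a 36.4 kcal/mol barrier at ωB97M-V/def2-TZVP//B3LYP-D3(BJ)/def2-SVP in the gas phase, in electronic energy, above the reactant at its lowest located minimum.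

That count has one starting point. The path has a starting point of its own, the minimum at its reactant end. I count again from there. From that minimum, the saddle point has a 36.1 kcal/mol barrier at ωB97M-V/def2-TZVP//B3LYP-D3(BJ)/def2-SVP in the gas phase, in electronic energy, above the minimum at the reactant end of the path.

The saddle point stays the same. Now I keep the geometries and swap the level. In the calculation, on the geometries optimised at B3LYP-D3(BJ)/def2-SVP, the saddle point's and those of the minima on both sides, the barrier in electronic energy above the reactant at its lowest located minimum in the gas phase comes to 35.0 kcal/mol at B3LYP-D3(BJ)/def2-SVP, 36.0 kcal/mol at B3LYP/6-31G(d), 36.3 kcal/mol at ωB97X-D/def2-TZVP and 36.4 kcal/mol at ωB97M-V/def2-TZVP.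

I take the geometry's own level as my reference and go through the shifts one at a time. For the smaller basis set, from B3LYP-D3(BJ)/def2-SVP to B3LYP/6-31G(d)//B3LYP-D3(BJ)/def2-SVP the barrier, counted from the reactant at its lowest located minimum, moves by 1.0 kcal/mol: the two values count as about the same (this shift includes the effect of dropping the dispersion correction); both barriers are in electronic energy in the gas phase. Next, from B3LYP-D3(BJ)/def2-SVP to ωB97X-D/def2-TZVP//B3LYP-D3(BJ)/def2-SVP the barrier, counted from the reactant at its lowest located minimum, rises by 1.3 kcal/mol; both barriers are in electronic energy in the gas phase.

That leaves the far side of the path. The step ends with a reaction energy of -16.2 kcal/mol at ωB97M-V/def2-TZVP//B3LYP-D3(BJ)/def2-SVP in the gas phase, in electronic energy, between the minima at the two ends of the path. The calculation adds a reaction energy of -19.8 kcal/mol at B3LYP-D3(BJ)/def2-SVP in the gas phase, in electronic energy, between the minima at the two ends of the path.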